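`[Pd+:1](<-[OH:6][B-:4]([c:5]1cccs1)(O)O)([c:2]1c(-c2ccc(cc2)OC(F)(F)F)nc(o1)COc1ccc(F)c(c1F)C(=O)N)<-[P:3](C(C)(C)C)(C(C)(C)C)C`

Some things ride through this step unbroken: the oxazole ring stays on Pd1 through C2, the phosphine stays on through P3, and O6 stays attached to both Pd1 and B4. Here is the step: `[Pd+:1](<-[OH:6][B-:4]([c:5]1cccs1)(O)O)([c:2]1c(-c2ccc(cc2)OC(F)(F)F)nc(o1)COc1ccc(F)c(c1F)C(=O)N)<-[P:3](C(C)(C)C)(C(C)(C)C)C>>[Pd:1](<-[OH:6][B:4](O)O)(<-[P:3](C(C)(C)C)(C(C)(C)C)C)([c:5]1cccs1)[c:2]1oc(COc2c(c(C(=O)N)c(cc2)F)F)nc1-c1ccc(OC(F)(F)F)cc1`. What happens here is a transmetalation from boron to palladium. On the left, Pd1 carries the plus charge and holds C2, P3 and O6, while B4 carries the minus charge and holds C5 of the thiophene ring, O6 and further hydroxyl groups. P3 belongs to di-tert-butylmethylphosphine. The drawing leaves it out, but C5 bridges B4 and Pd1 from the start. OrbMol v2 (a neural network potential) yielded energies and coordinates.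

The forecaster saw a pre-organised zwitterion, with cationic palladium holding the hydroxyborate through O6 and C5 already leaning on the metal, and judged that little reorganisation was needed. The electron-rich thiophene and the borate charge made C5 nucleophilic, which suggested easy electrophilic attack by palladium there. The forecaster pictured the ring tilting its pi face toward the metal while B4 began to flatten toward neutral boric acid, with O6 as the hinge. Strain in the ring of palladium, oxygen, boron and carbon argued for a modest barrier. The saddle point was imagined as early to central, with the forming bond already approaching its final length. The forecaster then weighed the gain from removing the charge separation and forming a strong bond from palladium to carbon against both carbon ligands sitting side by side and boric acid held only weakly, and settled on a clearly exothermic step.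

Now the calculation. The potential was built to copy ωB97M-V/def2-TZVPD. The bond Pd1-C5 is completed, and C5-B4 is lost. Around Pd1, C5 faces P3 and O6 faces C2 in the transition state. Before the step Pd1-C5 is 2.31 Å, at the transition state 2.13 Å, after the step 2.04 Å. The guess for the forming bond at the saddle point, 2.20 Å, was 0.07 Å too long. Before the step C5-B4 is 1.66 Å, at the transition state 1.99 Å. The guess for the breaking bond at the saddle point, 1.90 Å, was 0.09 Å too short. B4-O6 goes from 1.55 Å through 1.48 Å at the saddle point to 1.41 Å. Pd1-P3 passes from 2.27 Å through 2.32 Å in the transition state to 2.39 Å, and before the step Pd1-C2 is 1.95 Å, at the transition state 1.96 Å, after the step 1.95 Å. The angle C2-Pd1-O6 reads 169° in the transition structure, against 173° before the step and 170° after the step. Energies are gas-phase electronic energy, counted from the first minimum. Energetically, the step costs a climb of 8.1 kcal/mol to the saddle point. One starting conformer underlies the barrier. For the barrier the guess came to 9.0 kcal/mol, 0.9 kcal/mol too high. The step ends 4.2 kcal/mol below its start, leaving a return barrier of 12.3 kcal/mol. For end minus start the guess came to -18.0 kcal/mol, 13.8 kcal/mol too low. No further arrangement of the groups round palladium was computed.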